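Which bonds are lost, which are new, and which molecules stand on each side of the step `N#Cc1cccc([C:8]2=[CH:2][CH2:5][O:4][S@:6](=O)[CH2:1]2)c1>>N#Cc1cccc([C:8]([CH:2]=[CH2:5])=[CH2:1])c1.O=[S:6]=[O:4]`?

As drawn, from left to right, this step is a retro-hetero-Diels-Alder loss of sulfur dioxide from a sultine to a diene.

An aryl ring with a cyano group meta to its point of attachment sits on C8, one of the two alkene carbons of the reactant; the other alkene carbon, C2, carries one hydrogen. C1 is a methylene carbon bonded to the sulfur S6, and C5 is a methylene carbon bonded to the ring oxygen O4. S6 also carries an exocyclic oxygen and is drawn with a defined configuration.

The reactant `N#Cc1cccc([C:8]2=[CH:2][CH2:5][O:4][S@:6](=O)[CH2:1]2)c1` is one molecule, a six-membered ring made up of C8, C2, C5, O4, S6 and C1. The product side holds two molecules: the diene `[CH2:5]=[CH:2][C:8](=[CH2:1])c1cccc(C#N)c1`, an open chain running C1, C8, C2, C5, and sulfur dioxide `O=[S:6]=[O:4]`, which contains S6, O4 and the exocyclic oxygen.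

Two bonds break, C1-S6 and C5-O4, and the ring is opened at these two places. No pair of atoms that is unbonded in the reactant is bonded on the product side. C1-C8 rises to a double bond, and C2-C5 rises to a double bond. C8-C2 drops to a single bond, and it links the two new double bonds of the diene. O4-S6 rises to a double bond. S6 is no stereocentre in sulfur dioxide.

Energies, geometries and harmonic frequencies alike come from B3LYP-D3(BJ)/def2-SVP, gas phase; a reaction energy here is the product side's energy less the reactant side's, taken between the separate, relaxed molecules of the two sides; the class is one in which one molecule becomes two; each species counts as an ideal gas at 1 atm, 298.15 K.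

This step has an electronic reaction energy of 16.0 kcal/mol; in free energy it stands at 0.0 kcal/mol: a correction of -16.0 kcal/mol.

The entropy term alone comes to -13.6 kcal/mol: two molecules move and turn freely where one did, and what was vibration is now free motion; the remaining -2.4 kcal/mol of the correction comes from zero-point energy and thermal enthalpy.

Whatever the class, over 8,144 computed steps in which one molecule becomes two, the largest with 24 non-hydrogen atoms, -15.1 kcal/mol is the median correction, and from -17.1 kcal/mol to -13.3 kcal/mol lie four in five; without a class to go by, the estimate is the electronic reaction energy less 15.1 kcal/mol, give or take 2.0 kcal/mol. The margin is too narrow for some kinds of splitting, though, which take off about 18 kcal/mol.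

Set apart as this class, 326 counted steps show a median correction of -16.3 kcal/mol, with -17.0 kcal/mol to -15.7 kcal/mol for four in five; the step told here stands inside that range.

For a further step of the class: take 16.3 kcal/mol off its electronic reaction energy to obtain the one in free energy; margin 0.7 kcal/mol, as far as that range reaches from the median; it is the correction's spread that the margin measures: how accurate the reaction energy is at this level is another matter.

On this step the coarser rule gives 0.9 kcal/mol against 0.0 kcal/mol computed: 0.9 kcal/mol apart, inside the coarser rule's margin of 2.0 kcal/mol.

The class's rule, worked likewise: 16.0 kcal/mol less 16.3 kcal/mol gives -0.3 kcal/mol, 0.3 kcal/mol from the computed 0.0 kcal/mol, inside the class's margin of 0.7 kcal/mol; on this step the class's rule is the closer of the two. A basis as small as def2-SVP describes oxidised sulfur poorly. With the geometries unchanged, a better level, ωB97M-V/def2-TZVP, gives this step an electronic reaction energy of +9.7 kcal/mol.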